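At the transition state of this step, how long are the new bonds, and how high does the barrier lie? The reaction is `C[C@@H](N(CC[C@H](N)C(=O)O)C[C@H]1O[C@@H](n2cnc3c(N)ncnc32)[C@H](O)[C@@H]1O)[C:9]#[CH:1].Fc1ccc(C[N:4]=[N+:6]=[N-:8])cc1>>C[C@@H](N(CC[C@H](N)C(=O)O)C[C@H]1O[C@@H](n2cnc3c(N)ncnc32)[C@H](O)[C@@H]1O)[c:9]1[cH:1][n:4](Cc2ccc(F)cc2)[n:6][n:8]1`. The reaction is a cycloaddition of an azide to a terminal alkyne that gives the 1,4-triazole.

The answer begins with the structures. In the substrate, C1 and C9 are the carbons of the triple bond. C1 carries one hydrogen, and C9 carries a carbon that bears a methyl group and a tertiary amine nitrogen. That nitrogen also holds an amino acid chain and a methylene group on a five-membered ring with an oxygen in it. In the fluorobenzyl azide, N4, N6 and N8 form a chain. N4 is bonded to a methylene group on the fluorinated benzene ring, N6 has the formal positive charge, and N8, at the open end of the chain, has the formal negative charge.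

C1-N4 and C9-N8 form in this step. C1 pairs with the nitrogen that bears the benzyl group, and C9 pairs with the terminal nitrogen. C1-C9, N4-N6 and N6-N8 remain bonded in the product, which holds a new triazole ring.

The open questions are these. Are the new bonds of one length at the transition state? What bond orders do the bonds inside each reactant have there? Which reactant gives up charge? The origin of the structures and energies is OrbMol v2, a neural network potential. The potential was built to copy ωB97M-V/def2-TZVPD. A small network taught on similar steps at the potential's target DFT level corrected both geometries and energies.

For the answers, GFN2-xTB supplied both the charges and the Wiberg bond orders. The saddle point shows a C1-N4 length of 2.13 Å and C9-N8 at 2.19 Å. The new bonds carry a C1-N4 bond order of 0.26 and a C9-N8 bond order of 0.26. The same structure has a C1-C9 bond order of 2.59, beside an N4-N6 bond order of 1.46 and an N6-N8 bond order of 2.09. As for the charge, the substrate has given up electron density at the transition state, and the fluorobenzyl azide has taken up electron density at the transition state.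

Now the energy. For all that comes next, the scale is gas-phase electronic energy, from the separate molecules. The computation returns an activation barrier of 16.1 kcal/mol. The barrier rests on one initial conformer.

The triazole ring of the product has C1-N4 of length 1.35 Å at the path's product end and C9-N8 measuring 1.36 Å at the end of the path. For the whole step, the computed result is a reaction energy of -77.7 kcal/mol, between the isolated, relaxed molecules of both sides.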